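Look at what hangs on the atoms that react in `CCC(=O)[C:6]1=[C:8](C(=O)OC)[C@@H:2]2O[C@H:7]1[CH:1]=[CH:4]2>>CCC(=O)[c:6]1[c:8](C(=O)OC)[cH:2]o[cH:7]1.[CH:4]#[CH:1]`: C2 and C7 each carry one hydrogen and the bridging oxygen, C1 and C4 each carry one hydrogen, and the two groups of the molecule sit one atom away, a propanoyl ketone joined through its carbonyl carbon to C6, next to C7, and a methyl ester joined through its carbonyl carbon to C8, next to C2. The step drawn here, read from left to right, is a retro-Diels-Alder loss of an alkyne from a 7-oxanorbornadiene to a furan. The starting material `CCC(=O)[C:6]1=[C:8](C(=O)OC)[C@H:2]2[CH:4]=[CH:1][C@@H:7]1O2` is a bridged bicycle, a six-membered carbon ring spanned by one oxygen bridge. Its two carbon-carbon double bonds are C8-C6, which bears both groups, and C1-C4, which bears only hydrogens. The product side holds two molecules. One is `CCC(=O)[c:6]1[cH:7]o[cH:2][c:8]1C(=O)OC`, a furan whose ring is made of C6, C8, C2, the oxygen and C7. The other is `[CH:4]#[CH:1]`, the alkyne, built from C1 and C4 with one hydrogen on each. Two bonds break: C2-C4 and C7-C1. Between them they cut the two-carbon bridge out of the bicycle. No pair of atoms that stood unbonded in the starting material is joined on the product side. C1-C4 becomes a triple bond. In the furan drawn with alternating bonds, C2-C8 rises to a double bond, C6-C7 rises to a double bond, and C8-C6 drops to a single bond. One set of geometries, optimised at B3LYP-D3(BJ)/def2-SVP, serves both levels; reaction energies are differences between the separate, relaxed molecules of the two sides; the energies are electronic, in the gas phase. This step's reaction energy is 12.9 kcal/mol at M06-2X/def2-TZVP and 17.4 kcal/mol at ωB97M-V/def2-TZVP; the shift is +4.5 kcal/mol. Within the class, over 242 counted steps, shifts run from +3.7 kcal/mol to +5.5 kcal/mol in eight cases of ten, with a median of +4.5 kcal/mol; this step is among those counted and lies inside that span. For a further step in this class, add 4.5 kcal/mol to the value at M06-2X/def2-TZVP, and the result estimates its reaction energy at ωB97M-V/def2-TZVP, usually to within 1.0 kcal/mol, that span's farthest reach from its median; the margin tells how well the one level can stand in for the other in this class, not how accurate either is. Worked on this step, 12.9 kcal/mol plus 4.5 kcal/mol makes 17.4 kcal/mol: the value at ωB97M-V/def2-TZVP, to the tenth.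

How often such an estimate holds was counted on some computed cases of the class; for further cases it may hold less often.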